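`C[C:2]#[CH:8].COC(OC)[S:4][OH:1]>>COC(OC)[S@:4](/[CH:8]=[CH:2]/C)=[O:1]`

`C[C:2]#[CH:8].C1CC1[S:4][OH:1]>>C/[CH:2]=[CH:8]/[S@:4](C1CC1)=[O:1]`

The two reactions shown share their class: either one, taken from left to right as drawn, is a syn addition of a sulfenic acid to an alkyne over five centres, giving the vinyl sulfoxide.

One group is changed between the two: the dimethoxymethyl member has a dimethoxymethyl group where the cyclopropyl member has a cyclopropyl group. Dimethoxymethyl is a single carbon carrying two methoxy groups and one hydrogen. Cyclopropyl is a three-carbon ring, joined through one ring carbon. The left-hand side of each reaction holds two molecules, propyne and a sulfenic acid. In propyne, C2 carries the methyl group, C8 is the terminal carbon, and C2-C8 is a triple bond. In the sulfenic acid, S4 is bonded to O1, and O1 to H1. The right-hand side of each reaction holds one molecule, the vinyl sulfoxide. For both members, C8-S4 forms, C2-H1 forms, and the O1-H1 bond breaks. C2-C8 is drawn as a double bond on the right-hand side, and the sulfur-oxygen bond, single on the left, is drawn double on the right. The changed group is bonded directly to S4 on both sides, an atom whose bonds change. None of the bonds that change lies inside the group.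

Only the medium changes; the reaction energies stay electronic and at B3LYP-D3(BJ)/def2-SVP; structures are not part of the comparison: reactants and products are the gas-phase ones in both media; which member has the lower, that is the more negative, reaction energy is said only for differences above 1.0 kcal/mol; right-hand side less left-hand side, taken between the separate, relaxed molecules of the two sides: that is either member's reaction energy.

The reaction energies in the gas phase are -24.6 kcal/mol (the dimethoxymethyl member) and -26.3 kcal/mol (the cyclopropyl member); the cyclopropyl member's reaction energy is the lower of the two, by 1.7 kcal/mol.

In a conductor-like polarizable continuum model of toluene the reaction energy of the dimethoxymethyl member is -23.9 kcal/mol and that of the cyclopropyl member -25.4 kcal/mol, so that the cyclopropyl member lies 1.5 kcal/mol lower.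

Subtracting the dimethoxymethyl member's reaction energy from the cyclopropyl member's gives the energy of a formal exchange: the cyclopropyl member's reaction forwards, the dimethoxymethyl member's backwards.

The shifts from the gas phase to the conductor-like model of toluene are +0.7 kcal/mol (the dimethoxymethyl member) and +0.9 kcal/mol (the cyclopropyl member); with its sign, the difference is -1.7 kcal/mol before and -1.5 kcal/mol after the change, 0.2 kcal/mol apart.

From 200 reactions of this class 279 pairs were formed and counted: a pair's difference changes by a median of 0.3 kcal/mol, against 0.6 kcal/mol for a reaction energy alone, both as sizes; in eight pairs out of ten the change is 0.5 kcal/mol or less; of 191 pairs with a lower member in the gas phase, that member is still the lower in the conductor-like model of toluene in 181, the other one in none, and the call is too close in 10; the pairs counted for the class include this pair.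

For a pair of the class that was not counted, the difference in the conductor-like model of toluene can be put equal to the one in the gas phase, a rule that is off by 0.5 kcal/mol or less eight times out of ten; of the 191 ranked pairs the ranking survives in 181; a difference changes by 0.3 kcal/mol in the median, a reaction energy on its own shifts by 0.6 kcal/mol: at least twice as much; the accuracy of the continuum model is not what these counts test.

Carried over unchanged, this pair's difference would be off by 0.2 kcal/mol, within the 0.5 kcal/mol allowed; in the gas phase as in the conductor-like model of toluene, the lower reaction energy belongs to the cyclopropyl member.

How often such an estimate holds was counted on some computed cases of the class; for further cases it may hold less often.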